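`COC(=O)Oc1cc[c:8](-[c:6]2[n:1][o:3][c:9](=O)[o:5]2)o1`

What can be trusted before any energy is in hand? Only the drawing. The reactant carries a five-membered dioxazolone ring joined to a furan ring. In that ring, C6 stands between N1 and O5, and C9 stands between O3 and O5 and bears a carbonyl oxygen. N1 is bonded to O3. C6 carries the furan carbon C8, and a carbonate group sits on the far side of the furan.

Drawn in full, the step is `COC(=O)Oc1cc[c:8](-[c:6]2[n:1][o:3][c:9](=O)[o:5]2)o1>>COC(=O)Oc1cc[c:8]([N:1]=[C:6]=[O:5])o1.O=[C:9]=[O:3]`. As drawn, from left to right, this step is a loss of carbon dioxide from a dioxazolone to an isocyanate (the Lossen type).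

What must change? C8-N1 is a new bond, while C8-C6, N1-O3 and C9-O5 break. C9 leaves with O3 as carbon dioxide. C6 ends as the central carbon of the isocyanate.

What would one predict from this alone? The forecaster reasoned that C8 would migrate readily from an electron-rich furan ring. It thought the remote carbonate group would temper this only slightly. The main cost should be cleavage of the weak nitrogen-oxygen bond. The forecaster expected the release of carbon dioxide to stabilise the transition state. The reaction energy should be negative because one molecule becomes two and carbon dioxide forms. The forecaster reasoned that the weak nitrogen-oxygen bond would give way to strong double bonds.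

A height means nothing until its terms are fixed. Here, energies are given in electronic energy at ωB97M-V/def2-TZVP//B3LYP-D3(BJ)/def2-SVP in the gas phase and a barrier is counted from the reactant at its lowest located minimum, unless something else is named. The calculation arrives at a 43.1 kcal/mol barrier above the reactant at its lowest located minimum, in electronic energy at ωB97M-V/def2-TZVP//B3LYP-D3(BJ)/def2-SVP in the gas phase. As for the climb, the blind forecast of 32.0 kcal/mol for the barrier in electronic energy above the reactant at its lowest located minimum at ωB97M-V/def2-TZVP//B3LYP-D3(BJ)/def2-SVP in the gas phase came out 11.1 kcal/mol too low.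

But from which point is it counted? The minimum at the reactant end of the path is a starting point of its own, and from there the climb comes out as a 42.3 kcal/mol barrier above the minimum at the reactant end of the path, in electronic energy at ωB97M-V/def2-TZVP//B3LYP-D3(BJ)/def2-SVP in the gas phase.

What happens when the level changes and the geometries stay? On the geometries optimised at B3LYP-D3(BJ)/def2-SVP, the saddle point's and those of the minima on both sides, the barrier in electronic energy above the reactant at its lowest located minimum in the gas phase comes to 39.3 kcal/mol at B3LYP-D3(BJ)/def2-SVP, 35.5 kcal/mol at B3LYP-D3(BJ)/def2-TZVP, 46.2 kcal/mol at PBE0-D3(BJ)/def2-SVP, 43.9 kcal/mol at ωB97X-D/def2-TZVP and 43.1 kcal/mol at ωB97M-V/def2-TZVP.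

And in which direction does each level move from the one that made the geometries? One comparison keeps the functional: set against B3LYP-D3(BJ)/def2-SVP, B3LYP-D3(BJ)/def2-TZVP//B3LYP-D3(BJ)/def2-SVP lowers the barrier, counted from the reactant at its lowest located minimum, by 3.8 kcal/mol; both barriers are in electronic energy in the gas phase. Another keeps the basis set: set against B3LYP-D3(BJ)/def2-SVP, PBE0-D3(BJ)/def2-SVP//B3LYP-D3(BJ)/def2-SVP raises the barrier, counted from the reactant at its lowest located minimum, by 6.9 kcal/mol; both barriers are in electronic energy in the gas phase. A third changes both: set against B3LYP-D3(BJ)/def2-SVP, ωB97X-D/def2-TZVP//B3LYP-D3(BJ)/def2-SVP raises the barrier, counted from the reactant at its lowest located minimum, by 4.6 kcal/mol; both barriers are in electronic energy in the gas phase.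

Where does the step lead? The path ends with a -42.2 kcal/mol reaction energy between the minima at the two ends of the path, in electronic energy at ωB97M-V/def2-TZVP//B3LYP-D3(BJ)/def2-SVP in the gas phase. The same path shows a -46.3 kcal/mol reaction energy between the minima at the two ends of the path, in electronic energy at B3LYP-D3(BJ)/def2-SVP in the gas phase. The separated products give a -39.2 kcal/mol reaction energy between the separate, relaxed molecules of the two sides, in electronic energy at ωB97M-V/def2-TZVP//B3LYP-D3(BJ)/def2-SVP in the gas phase. The blind forecast of -58.0 kcal/mol for the reaction energy in electronic energy between the separate, relaxed molecules of the two sides at ωB97M-V/def2-TZVP//B3LYP-D3(BJ)/def2-SVP in the gas phase came out 18.8 kcal/mol too low.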